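`CC(C)(C)OC(=O)[C@@:1]1(C)[CH2:2][C:7](=O)[O:9]1>>CC(C)(C)OC(=O)[C:1](C)=[CH2:2].O=[C:7]=[O:9]`

`CCC[C@@:1]1(C)[CH2:2][C:7](=O)[O:9]1>>CCC[C:1](C)=[CH2:2].O=[C:7]=[O:9]`

Read from left to right, both reactions drawn here are of one class: each is a loss of carbon dioxide from a beta-lactone ([2+2] cycloreversion to an alkene).

The single change between the two structures is the group on C1: a tert-butoxycarbonyl group in the tert-butoxycarbonyl member, a propyl group in the propyl member. In the tert-butoxycarbonyl member, the carbonyl carbon of that group is bonded to C1, and its ester oxygen carries a tert-butyl group. In the propyl member, C1 is bonded to the end carbon of an unbranched chain of three carbons. The changed group therefore sits directly on a reacting atom, one that loses a bond. Each reactant contains a four-membered lactone ring. Its atoms run C1, C2, C7, O9, and O9 closes back onto C1. C1 also carries a methyl group, C2 is a methylene carbon, and C7 carries the carbonyl oxygen of the lactone. In both reactions, C2-C7 and C1-O9 break, and the ring opens into two molecules. C2-C1 rises to a double bond, and O9-C7 rises to a double bond. C1 and C2 become the alkene carbons of the organic product, and C1 keeps its methyl group and the changed group. C7 and its two oxygens, O9 among them, leave as carbon dioxide.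

The two barriers have one kind of zero: the reactant at its lowest located minimum; no lower barrier is named where the two lie within 1.0 kcal/mol; electronic energy and the gas phase hold for every barrier here; the geometries come from B3LYP-D3(BJ)/def2-SVP for both levels.

For the tert-butoxycarbonyl member the barrier at M06-2X/def2-TZVP is 42.0 kcal/mol, for the propyl member it is 38.4 kcal/mol: the propyl member has the lower one, by 3.6 kcal/mol.

At ωB97M-V/def2-TZVP the calculation gives 41.0 kcal/mol for the tert-butoxycarbonyl member and 38.0 kcal/mol for the propyl member, a gap of 3.0 kcal/mol with the propyl member as the lower.

Between M06-2X/def2-TZVP and ωB97M-V/def2-TZVP the two barriers move by -1.0 kcal/mol (the tert-butoxycarbonyl member) and -0.4 kcal/mol (the propyl member); the gap between the two, counted as the propyl member's barrier less the tert-butoxycarbonyl member's, changes from -3.6 kcal/mol to -3.0 kcal/mol, by 0.6 kcal/mol.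

Over 196 counted pairs, made of 106 reactions of this class, barriers move by 0.6 kcal/mol in the median, gaps by 0.3 kcal/mol, each taken without its sign; in eight of ten pairs the gap moves by 0.5 kcal/mol at most; where the gap is called at M06-2X/def2-TZVP, in 145 pairs, the order holds at ωB97M-V/def2-TZVP in 139, turns in none and is too close to call in 6; this pair is one of those counted.

Should a further pair of this class come up, what the gap is at M06-2X/def2-TZVP serves as the estimate at ωB97M-V/def2-TZVP, and 0.5 kcal/mol is what eight of ten keep within; a single barrier is another matter: its median move, 0.6 kcal/mol, is at least twice the gap's, 0.3 kcal/mol; how true either level is lies outside these numbers.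

The gap of this pair moves by 0.6 kcal/mol, which lies beyond the 0.5 kcal/mol of eight in ten; the propyl member has the lower barrier at M06-2X/def2-TZVP and at ωB97M-V/def2-TZVP alike: the order holds.

How often such an estimate holds was counted on some computed cases of the class; for further cases it may hold less often.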